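Note to self: start with what sits at the reacting atoms, as drawn: `C[N:9](C)[C:2][CH2:6]C(F)(F)F>>C[N:9](C)/[CH:2]=[CH:6]\C(F)(F)F`. C2 is the carbene carbon: it carries no hydrogen, and its two neighbours are N9 and C6. N9 is the nitrogen of a dimethylamino group, with two methyl groups on it. C6 is a methylene carbon: it holds H6 and one further hydrogen, and it also bears a trifluoromethyl group, so the three fluorines stand two carbons away from C2. As drawn, from left to right, this step is a 1,2-shift of hydrogen in a singlet carbene. One molecule goes in and one comes out: there is no partner, neither structure has a ring, no atom carries a formal charge, and both sides hold the same atoms. The hydrogen that travels is H6, from C6 to the neighbouring C2. H6-C2 forms as a new bond and H6-C6 breaks. C6-C2 rises to a double bond. N9 stays on C2 in both drawings, the trifluoromethyl group stays on C6, and the methyl groups and the carbon-fluorine bonds are untouched. What is new in the product, `C[N:9](C)/[CH:2]=[CH:6]\C(F)(F)F`, is the double bond between the two reacting carbons: C2 now bears the former H6 and the dimethylamino group, and C6 bears its remaining hydrogen and the trifluoromethyl group. The double bond is drawn with those two groups on the same side, and no carbene carbon remains. The geometries come from B3LYP-D3(BJ)/def2-SVP; the barriers, electronic energies in the gas phase, count from the reactant at its lowest located minimum. This step's barrier reads 31.6 kcal/mol at B3LYP/def2-SVP and 31.8 kcal/mol at B3LYP-D3(BJ)/def2-SVP, a move by +0.2 kcal/mol. The class's own record, 117 steps computed alike: a median move of +0.3 kcal/mol, eight of ten from 0.0 kcal/mol to +1.3 kcal/mol: this step lies inside that span. Between B3LYP/def2-SVP and B3LYP-D3(BJ)/def2-SVP the class's median move is small, +0.3 kcal/mol: on a next step of this class computed alike it is the allowance that counts: 1.0 kcal/mol around the barrier at B3LYP/def2-SVP with the median added, as in eight of ten or more of these steps. For this step the sum is 31.9 kcal/mol and the barrier at B3LYP-D3(BJ)/def2-SVP 31.8 kcal/mol: 0.1 kcal/mol apart, within the allowance; without the median added the miss is 0.2 kcal/mol; this step is one of the 117 steps counted.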